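Look at the groups on the reacting atoms in the step as drawn: `C[C:3](Cl)=[C:1]=O.FC(F)[CH:7]=[O:8]>>C[C@@:3]1(Cl)[C:1](=O)[O:8][C@H:7]1C(F)F`. As drawn, from left to right, this step is a [2+2] cycloaddition of a ketene with a carbonyl compound to a beta-lactone.

What sits on the ketene, `C[C:3](Cl)=[C:1]=O`? C3 carries a methyl group and a chlorine atom, and it is doubly bonded to C1, the central carbon, which has its own double bond to the terminal oxygen atom. And what about the partner, `[O:8]=[CH:7]C(F)F`? That is an aldehyde: C7 carries one hydrogen atom and a difluoromethyl group, and O8 is its carbonyl oxygen. Now turn to the right-hand side, `C[C@@:3]1(Cl)[C:1](=O)[O:8][C@H:7]1C(F)F`, a single molecule with a four-membered ring. Which bonds are new there? You find C3-C7, a new bond between the ketene carbon that bears the chlorine and the aldehyde carbon, and C1-O8, a new bond from the central ketene carbon to the aldehyde oxygen. And what is gone? C3-C1 drops to a single bond, and C7-O8 drops to a single bond. In the ring, C1 is the carbonyl carbon and O8 is the ring oxygen. You will also see C3 and C7 drawn as stereocentres, each with a defined configuration.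

The geometries come from B3LYP-D3(BJ)/def2-SVP and stay the same at both levels; all energies are electronic energies in the gas phase; a reaction energy is the difference between the separate, relaxed molecules of the two sides. For this step the calculation gives a reaction energy of -36.9 kcal/mol at B3LYP/def2-SVP and of -42.7 kcal/mol at B3LYP-D3(BJ)/def2-SVP: a shift of -5.8 kcal/mol. Among the 383 steps counted for this class, shifts run from -7.2 kcal/mol to -4.3 kcal/mol in eight cases of ten, with a median of -5.6 kcal/mol; this step, one of those counted, lies inside that span. With a further step of this class in hand, take 5.6 kcal/mol off the value at B3LYP/def2-SVP, and the result estimates its reaction energy at B3LYP-D3(BJ)/def2-SVP; the margin is 1.6 kcal/mol (how far the span above reaches from its median); the margin tells how well the one level can stand in for the other in this class, not how accurate either is. This step by the rule: -36.9 kcal/mol less 5.6 kcal/mol comes to -42.5 kcal/mol, against -42.7 kcal/mol at B3LYP-D3(BJ)/def2-SVP; 0.2 kcal/mol apart, inside the margin.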